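How high is the barrier for turning the aryl amide bond of this molecule? The drawing is `Cn1nc(cc1)C(=[O:7])[N:8]([CH2:3][C:5](=[O:6])[NH:1][c:2]1cc(cc(F)c1)F)C1CCCCC1`. In it the moving part is C5-N1, which joins the carbonyl carbon C5 to the nitrogen N1; that nitrogen carries H1 and, through C2, a difluorophenyl ring. No bond forms or breaks: this is a rotation around the carbon-nitrogen bond of an N-aryl amide. On its other side, C5 is bonded to the methylene carbon C3, and C3 to N8, a tertiary amide nitrogen bearing a cyclohexyl ring and the carbonyl carbon that holds O7 and a methylpyrazole ring. Behind the energies and structures stands OrbMol v2, a neural network potential.

The forecaster first took the start for the ordinary secondary amide arrangement, with the aryl ring lying in one plane with the amide and H1 reaching along the chain to O7 in a hydrogen bond that counted for much in the gas phase. Turning the bond, the forecaster reasoned, broke the donation of the nitrogen lone pair into the carbonyl, a donation already weakened by the aryl ring's competition for that pair, though the forecaster mistakenly held that the fluorines reduced this competition slightly (meta to the nitrogen, they withdraw electrons and increase it). An aryl amide therefore needed less than a simple amide, as the ring could take up the lone pair at the saddle point, and the lost hydrogen bond added only a little back. At the end the forecaster saw the aryl ring pressed against the substituted methylene C3 and forced to twist, with H1 facing O6 and out of touch with O7. That form was judged clearly higher than the start, through the intrinsic preference for the first arrangement and through the lost hydrogen bond. At the transition state the axis was taken to lose its partial double-bond character while the nitrogen pyramidalized, which stretched the bond well beyond its starting length.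

The measure is gas-phase electronic energy, from the first minimum. The computation finds a climb of 18.8 kcal/mol to the saddle point and 10.1 kcal/mol for the reverse step. A single initial conformer underlies the barrier. The step ends 8.7 kcal/mol above its start. Set against the forecast, the energies read as follows. The guess of 18.0 kcal/mol for the barrier ended up 0.8 kcal/mol too low. For end minus start the guess was 5.0 kcal/mol, 3.7 kcal/mol too low. The potential imitates ωB97M-V in def2-TZVPD.

The geometry then traces the motion atom by atom. In the starting form C2 stands on the side of O6, and in the final form H1 does. The dihedral angle O6-C5-N1-H1 is about -175° in the starting form, 117° at the top of the barrier and about 15° in the final form. At the top of the barrier the torsion angle O6-C5-N1-C2 comes to -112°; it is about 5° in the starting form and about 175° in the final form. At the top of the barrier C2 and H1 straddle the carbonyl plane and lean away from O6. In the starting form C5-N1 is 1.36 Å, at the top of the barrier 1.44 Å, in the final form 1.38 Å. For the axis at the saddle point the guess, 1.44 Å, equals what was computed. The total of the bond angles around N1 reads about 340° at the top of the barrier, against 360° in the starting form and 357° in the final form. At the top of the barrier C5-O6 reads 1.20 Å; it is 1.22 Å in the starting form and 1.21 Å in the final form. C5-C3 is 1.53 Å at all three points.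

Away from the axis, the account extends along the chain. The contact H1···O7 runs from 1.9 Å through 2.4 Å at the top of the barrier to 3.9 Å. C3-C5 turns as well on the way. The torsion N8-C3-C5-O6 is about -125° in the starting form, -53° at the top of the barrier and about -30° in the final form. The group joined through N1-C2 turns as well. Only one of the two ways over the top was calculated.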